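Start with what the forecaster could see: the structures, the bonds that change, the level, the medium and what was asked. It could see no number of the calculation: no energy, no length, no charge. You begin from the same place, so here is the drawing: `CO[c:6]1[cH:7][cH:8]o[cH:2]1.FC(F)(F)c1cccc([CH:3]=[O:4])c1>>CO[C:6]1=[CH:7][C@H:8]2O[C@@H:2]1[C@H:3](c1cccc(C(F)(F)F)c1)[O:4]2`.

As drawn, from left to right, this step is a hetero-Diels-Alder reaction of a diene with a heterodienophile.

To name the players, partner A is `CO[c:6]1[cH:7][cH:8]o[cH:2]1`, which bears C2, C6, C7 and C8, and partner B is `[O:4]=[CH:3]c1cccc(C(F)(F)F)c1`, which bears C3 and O4. Read the labels with care. In partner A, C2 and C8 are the two carbons bound to the ring oxygen, and C6 carries the methoxy group. Partner B has its aldehyde group, C3 double-bonded to O4, on an aryl ring with a trifluoromethyl group. Two bonds must form: C2-C3 and C8-O4. C3-O4 drops to a single bond, and C6-C7 is drawn as a double bond in the product.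

What can you make of this with no computer at hand? The forecaster reasoned that the furan ring would give up a special ring stabilization. It reasoned that a carbonyl as the two-atom component would make the step demanding too.

And the substituents? The forecaster thought that the methoxy group on C6 would push electron density onto C2, and it reasoned that the ring oxygen would help. It reasoned that the trifluoromethyl group would draw electrons from C3. C2 and C3 should then be the matched pair, and that bond should be well advanced at the transition state. The forecaster expected C8-O4 to trail, and it judged oxygen a poor partner at this stage and C8 the less activated end. The forecaster guessed a distance for each forming bond, with C8-O4 considerably longer than C2-C3.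

How high should the climb be? The forecaster judged that the polar push and pull would ease the cost somewhat, and it guessed a barrier on the low side of what those costs alone would demand. The forecaster concluded that overall bond formation would be intermediate, and that the transition state would be central.

Now to the calculation. The path runs in one stage. The step passes through an exo transition state, where the reacting atoms form a ring of six atoms.

Begin with the carbon-carbon bond. The optimised structure has C2-C3 measuring 1.85 Å at the transition state, and the forecast of 2.00 Å for C2-C3 came out 0.15 Å too long, which counts as a hit. For scale, the path closes with C2-C3 measuring 1.58 Å at the product end of the path.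

What about the carbon-oxygen bond? Here the calculation shows C8-O4 measuring 2.02 Å at the transition state, and the forecast of 2.50 Å for C8-O4 came out 0.48 Å too long. Then you meet C8-O4 measuring 1.45 Å at the product end of the path.

How far have the bonds come at the saddle point? By bond order is meant the Wiberg bond order in the IAO basis, by charge the IAO charge, at B3LYP-D3(BJ)/def2-SVP. The forming bonds show a C2-C3 bond order of 0.61 at the transition state and a C8-O4 bond order of 0.37. Inside the partners you find a C3-O4 bond order of 1.32 and a C6-C7 bond order of 1.49. Put as progress, C2-C3 has made 66% of its change in bond order, and C8-O4 has made 41% of its change in bond order. The two forming bonds have made 53% of their change in bond order on average, with a synchronicity of 0.76 at the transition state. The blind forecast that the transition state would be central holds: this is a central transition state.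

Where has the charge gone by then? Partner A has given up 0.35 e of charge at the transition state, and partner B has taken up 0.35 e of charge at the transition state. And the frontier orbitals? The gap from the HOMO of partner B to the LUMO of partner A at B3LYP-D3(BJ)/def2-SVP, 7.7 eV, is larger than the gap from the HOMO of partner A to the LUMO of partner B at B3LYP-D3(BJ)/def2-SVP, 3.4 eV.

Now the energies. Unless something else is named, an energy here is an electronic energy at ωB97M-V/def2-TZVP on geometries from B3LYP-D3(BJ)/def2-SVP in the gas phase and a barrier is counted from the separated molecules. What does the climb cost, term by term? The 29.2 kcal/mol of electronic energy to distort partner A, the 19.8 kcal/mol of electronic energy to distort partner B and the electronic interaction energy of -30.4 kcal/mol between them add up to the barrier of 18.6 kcal/mol in electronic energy above the separated molecules at B3LYP-D3(BJ)/def2-SVP in the gas phase. Across the whole step you have a -2.8 kcal/mol reaction energy at ωB97M-V/def2-TZVP//B3LYP-D3(BJ)/def2-SVP in the gas phase, in electronic energy, between the separate, relaxed molecules of the two sides.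

How high is the barrier in the end? The computed answer is an 18.8 kcal/mol barrier at ωB97M-V/def2-TZVP//B3LYP-D3(BJ)/def2-SVP in the gas phase, in electronic energy, above the separated molecules. The blind forecast of 22.0 kcal/mol for the barrier in electronic energy above the separated molecules at ωB97M-V/def2-TZVP//B3LYP-D3(BJ)/def2-SVP in the gas phase came out 3.2 kcal/mol too high.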